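What sits on the reacting atoms, and what stands beside them? The drawing settles that much unaided. Take one member in full, the methoxy one: `CO[c:4]1o[cH:9][cH:7][cH:1]1.c1coc(C[CH:8]=[O:2])c1>>CO[C@@:4]12O[C@@H:9]([CH:7]=[CH:1]1)[C@H:8](Cc1ccco1)[O:2]2`. The molecule that changes from member to member is the furan `CO[c:4]1[cH:1][cH:7][cH:9]o1`. In it C4 carries the methoxy group, C9 carries a hydrogen, and the ring oxygen stands between them. C1 and C7 complete the ring, each with a hydrogen. The other molecule, the aldehyde `[O:2]=[CH:8]Cc1ccco1`, is the same in all five members. Its carbonyl carbon C8 carries a hydrogen and a methylene group, and that methylene links it to a second furan ring. O2 is its carbonyl oxygen.

What has to happen? In every member two bonds form, C9-C8 and C4-O2. In the drawn product C8-O2 drops to a single bond, C1-C4 drops to a single bond, C9-C7 drops to a single bond, and C7-C1 rises to a double bond. In each member the reacting atoms C4, C1, C7, C9, C8 and O2 form a ring of six atoms at the transition state.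

What differs, then? One group, and it stands on C4, itself a reacting atom. C9, the other furan carbon that takes up a new bond, keeps its hydrogen in all five. The bromo member starts from `Brc1ccco1`, the acetamido member from `CC(=O)Nc1ccco1`, the methylthio member from `CSc1ccco1` and the ethyl member from `CCc1ccco1`. Now sort them by the atom that joins the group to the ring. That atom is oxygen in the methoxy group and sulfur in the methylthio group, each bearing a methyl group. It is nitrogen in the acetamido group, bearing a hydrogen and an acetyl group. It is a single bromine atom in the bromo member and carbon in the ethyl group. Four members are therefore attached through an atom other than carbon, and one through carbon.

That is all the drawing can give, and it leaves the real questions open. How high is the climb for each member? Does a group on C4 reach only the bond at its own atom, or the bond at C9 as well? Which other quantity moves along with the barrier?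

Heights come first, and they need a convention: unless something else is named, barriers are counted from the separated molecules and given in electronic energy, in the gas phase, at ωB97M-V/def2-TZVP//B3LYP-D3(BJ)/def2-SVP. Each member's transition state is the exo one; the endo paths are not compared here. The five barriers come out in rising order of the barrier in electronic energy above the separated molecules at ωB97M-V/def2-TZVP//B3LYP-D3(BJ)/def2-SVP in the gas phase: the methoxy member, 13.3 kcal/mol; the acetamido member, 16.5 kcal/mol; the methylthio member, 19.0 kcal/mol, and the ethyl member, 19.7 kcal/mol, about the same; the bromo member, 22.8 kcal/mol. The members cover a range of 9.5 kcal/mol between the lowest and the highest value of the barrier in electronic energy above the separated molecules at ωB97M-V/def2-TZVP//B3LYP-D3(BJ)/def2-SVP in the gas phase in the series.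

Before anyone speaks of how far a bond has come, one definition is needed: by bond order is meant the Wiberg bond order in the IAO basis, at B3LYP-D3(BJ)/def2-SVP. Does the saddle point change its place on the path from member to member? The transition state is central in all five members.

The next thing to know is the distance from C4 to O2, at the very atom that bears the group. In rising order of the length of C4-O2 at the transition state: the bromo member, 2.05 Å, and the ethyl member, 2.06 Å, about the same; the methylthio member, 2.11 Å, and the acetamido member, 2.12 Å, about the same; the methoxy member, 2.17 Å. Does that distance at the transition state go along with the barrier?

Among the five members, in every pair that differs in both, the lower barrier in electronic energy above the separated molecules at ωB97M-V/def2-TZVP//B3LYP-D3(BJ)/def2-SVP in the gas phase goes with the longer C4-O2 distance at the transition state; in two further pairs the barrier differs though that distance does not.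

Now the other new bond. The optimised structures have C9-C8 at 1.82 Å at the transition state of the methoxy member, C9-C8 at 1.80 Å at the transition state of the acetamido member and C9-C8 at 1.77 Å at the transition state of the methylthio member. The remaining two show C9-C8 at 1.82 Å at the transition state of the ethyl member and C9-C8 at 1.83 Å at the transition state of the bromo member.

Distances alone leave a sceptic asking how much bond there is at each of those separations. Bond order is the measure for that. C9-C8 has covered 66% of the way to its product bond order at the transition state of the methoxy member, and C4-O2 has covered 27% of the way to its product bond order. For the bromo member the same question brings this answer: C9-C8 has covered 66% of the way to its product bond order at the transition state of the bromo member, and C4-O2 has covered 36% of the way to its product bond order. Do the other three members split the two bonds in that direction? C9-C8 is further along than C4-O2 at the transition state of the acetamido member, and at the transition state of the methylthio member, C9-C8 is further along than C4-O2. Likewise, at the transition state of the ethyl member, C9-C8 is further along than C4-O2.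

How evenly do the two bonds change, member by member? The calculation assigns a synchronicity of 0.58 at the transition state of the methoxy member, a synchronicity of 0.63 at the transition state of the acetamido member and a synchronicity of 0.64 at the transition state of the methylthio member. Beside these stand a synchronicity of 0.71 at the transition state of the ethyl member and a synchronicity of 0.71 at the transition state of the bromo member.

One quantity remains to be checked, the energy of the whole step. For the first member in the drawing above, the calculation arrives at a reaction energy of -8.5 kcal/mol in electronic energy between the separate, relaxed molecules of the two sides at ωB97M-V/def2-TZVP//B3LYP-D3(BJ)/def2-SVP in the gas phase for the methoxy member. The halogen-bearing furan comes with a reaction energy of -3.1 kcal/mol in electronic energy between the separate, relaxed molecules of the two sides at ωB97M-V/def2-TZVP//B3LYP-D3(BJ)/def2-SVP in the gas phase for the bromo member. The nitrogen-linked group brings a reaction energy of -4.3 kcal/mol in electronic energy between the separate, relaxed molecules of the two sides at ωB97M-V/def2-TZVP//B3LYP-D3(BJ)/def2-SVP in the gas phase for the acetamido member. With sulfur on the ring there stands a reaction energy of -1.8 kcal/mol in electronic energy between the separate, relaxed molecules of the two sides at ωB97M-V/def2-TZVP//B3LYP-D3(BJ)/def2-SVP in the gas phase for the methylthio member. The carbon-linked group comes to a reaction energy of -3.7 kcal/mol in electronic energy between the separate, relaxed molecules of the two sides at ωB97M-V/def2-TZVP//B3LYP-D3(BJ)/def2-SVP in the gas phase for the ethyl member. Does the reaction energy go along with the barrier here?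

Among the five members, in six of the seven pairs that differ in both, the lower barrier in electronic energy above the separated molecules at ωB97M-V/def2-TZVP//B3LYP-D3(BJ)/def2-SVP in the gas phase goes with the lower reaction energy between the separate, relaxed molecules of the two sides, in the other one with the higher; in two further pairs the barrier differs though the reaction energy does not.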